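Bonds to sort out in `CC[C:3]1(C)[CH2:7][C:5](=O)[CH2:1]1>>CC[C:3](C)=[CH2:1].O=[C:5]=[CH2:7]`: C7-C3 breaks, C1-C5 breaks, C7-C5 rises to a double bond, and C3-C1 rises to a double bond. As drawn, from left to right, this step is a [2+2] cycloreversion of a cyclobutanone to a ketene and an alkene. Reactant first: `CC[C:3]1(C)[CH2:7][C:5](=O)[CH2:1]1` is the cyclobutanone, a ring of four carbons with one carbonyl group. Label check on that ring: C5 is the carbonyl carbon, C7 and C1 are the two methylene carbons bonded to it, and C3 is bonded to both methylene carbons and carries one methyl and one ethyl group. Product side: `[CH2:1]=[C:3](C)CC` is the alkene, with C1 as its methylene end and the methyl and ethyl groups on C3. The other product, `[CH2:7]=[C:5]=O`, is the ketene, with the carbonyl oxygen on C5 and C7 as its methylene end. Note for later: no pair of atoms is newly joined, and both double bonds stand on pairs already bonded in the ring. C1 and C7 end up in separate molecules. The energies are electronic, in the gas phase; the two levels differ in how the energy is computed, not in the structures: the geometries are those of B3LYP-D3(BJ)/def2-SVP; by reaction energy is meant the difference between the separate, relaxed molecules of the two sides. At M06-2X/def2-TZVP this step's reaction energy is 23.0 kcal/mol; at ωB97M-V/def2-TZVP it is 25.5 kcal/mol; that is a shift of +2.5 kcal/mol. Among the 53 steps counted for this class, the median shift is +2.3 kcal/mol, with eight of ten between +2.0 kcal/mol and +2.7 kcal/mol; among those counted, this step lies inside that span. On a further step of the class, its reaction energy at M06-2X/def2-TZVP plus 2.3 kcal/mol stands for the one at ωB97M-V/def2-TZVP, give or take 0.4 kcal/mol, as far as that span reaches from the median; that margin is on the change of level alone. Worked on this step, 23.0 kcal/mol plus 2.3 kcal/mol makes 25.3 kcal/mol; at ωB97M-V/def2-TZVP the calculation gives 25.5 kcal/mol; the difference, 0.2 kcal/mol, is inside the margin; the rule aside, 2.5 kcal/mol separates the value at M06-2X/def2-TZVP from the value at ωB97M-V/def2-TZVP.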